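The question is which bonds change in `CC[C:1]#[N+:7][O-:3].O=C1C=C(Br)C(=O)[CH:4]=[CH:5]1>>CC[C:1]1=[N:7][O:3][C@H:5]2C(=O)C=C(Br)C(=O)[C@@H:4]12` and what barrier the calculation gives for this step. As drawn, from left to right, this step is a 1,3-dipolar cycloaddition of a nitrile oxide to an alkene. Two bonds have to form, C1-C4 and O3-C5, and no bond breaks. C1-N7 drops from a triple to a double bond, and C4-C5 drops to a single bond. In the nitrile oxide, C1 carries an ethyl group and is triple-bonded to N7, which bears a formal positive charge. N7 is also bonded to O3, which bears a formal negative charge. The other molecule is a quinone: a six-membered carbon ring with two carbonyl carbons opposite each other and two ring double bonds between them. One of these double bonds has a bromine atom on one carbon and a hydrogen on the other. The second is the C4-C5 bond, and each of its carbons bears one hydrogen. C4 is bonded to the carbonyl carbon whose other ring neighbour bears the bromine. C5 is bonded to the other carbonyl carbon, whose other ring neighbour bears a hydrogen. New in the product is a five-membered ring of C1, N7, O3, C5 and C4, fused to the six-membered ring at C4 and C5. C1 now bears the ethyl group, a double bond to N7 and a single bond to C4. O3 has single bonds to N7 and C5, and the formal charges are gone. C4 and C5 each bear one hydrogen and are stereocentres as drawn. Counted from the complex of the two partners: electronic energies, gas phase, geometries from B3LYP-D3(BJ)/def2-SVP throughout. The two molecules first bind to a complex that lies 12.3 kcal/mol below them at B3LYP-D3(BJ)/def2-SVP; from the separated molecules the saddle point stands at 1.3 kcal/mol: the barriers here count from the complex, where the climb starts. Keep basis-set superposition in mind: with a double-zeta basis, partners that sit close use each other's basis functions, so the complex and the saddle point both come out a few kcal/mol too low relative to the separated molecules. 13.6 kcal/mol at B3LYP-D3(BJ)/def2-SVP, 15.5 kcal/mol at ωB97M-V/def2-TZVP: this step's barrier moves by +1.9 kcal/mol between the two. For that change the class's median is +2.7 kcal/mol over 1,474 steps computed alike; eight of ten lie between +1.7 kcal/mol and +3.5 kcal/mol; this step lies inside that span. For a next step of this class computed alike: add the class's median to the barrier at B3LYP-D3(BJ)/def2-SVP and allow for 1.0 kcal/mol: in eight of ten or more of these steps the sum lay that near the barrier at ωB97M-V/def2-TZVP. For this step the sum is 16.3 kcal/mol and the barrier at ωB97M-V/def2-TZVP 15.5 kcal/mol: 0.8 kcal/mol apart, within the allowance; with nothing added the two barriers lie 1.9 kcal/mol apart; this step is one of the 1,474 steps counted.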